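`[CH:6]#[N+:2][O-:8].[CH2:3]=[O:5]`

Notes to self on this step. On or next to the reacting atoms there are hydrogens and nothing else: the carbon C6 of the nitrile oxide carries one hydrogen, the carbon C3 of the carbonyl group carries two, and neither molecule has any other substituent. The reaction as drawn: `[CH:6]#[N+:2][O-:8].[CH2:3]=[O:5]>>[CH:6]1=[N:2][O:8][CH2:3][O:5]1`. As drawn, from left to right, this step is a 1,3-dipolar cycloaddition of a nitrile oxide to a carbonyl group.

The left-hand molecule is a chain of three heavy atoms, C6, N2 and O8. C6 is joined to N2 by a triple bond, and N2 is joined to O8 by a single bond. The formal charges sit side by side: plus on N2, minus on O8, which leaves the molecule neutral overall. C6 has no charge drawn on it. The right-hand molecule is formaldehyde: C3 and O5 are joined by a double bond, and neither atom has a formal charge.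

Each molecule brings two reacting ends. For the nitrile oxide these are C6 and O8, with N2 between them; for the carbonyl group they are C3 and O5. The pairing as drawn joins a carbon to an oxygen at both ends: C6-O5 forms, and O8-C3 forms. C6-N2 drops to a double bond. O5-C3 drops to a single bond. N2-O8 is a single bond on both sides of the drawing. No atom leaves: all five heavy atoms and all three hydrogens of the two molecules stand in the product.

What is new in the product is a ring made of C6, N2, O8, C3 and O5, with no formal charge on any atom. C6 now bears its hydrogen, O5 and a double bond to N2, and C3 bears its two hydrogens and the two ring oxygens, O5 and O8.

Both barriers count from the separated molecules, at B3LYP-D3(BJ)/def2-SVP, with geometries and harmonic frequencies of that level, as ideal gases at 298.15 K and 1 atm each; in this class two molecules meet at the saddle point. Added here are the changes in zero-point energy and thermal enthalpy and the entropy term, which is minus the temperature times the change in entropy. 11.7 kcal/mol in electronic energy, 23.6 kcal/mol in free energy: a correction of +11.9 kcal/mol. The entropy term alone comes to +11.0 kcal/mol: at the saddle point two molecules move as one unit, and free motion has turned into vibration. In the 47 reactions counted for this class the median correction is +13.7 kcal/mol, four in five from +12.7 kcal/mol to +14.8 kcal/mol; here it lies under that range. What to try on a further reaction of the class: add 13.7 kcal/mol, allow a margin of 1.1 kcal/mol; at least four cases in five stayed inside that. Here: 11.7 kcal/mol plus 13.7 kcal/mol makes 25.4 kcal/mol, against 23.6 kcal/mol computed: 1.8 kcal/mol apart, outside the margin.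

How often such an estimate holds was counted on some computed cases of the class; for further cases it may hold less often.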